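Start with the groups on the ring in this reaction: `C[C@H:1]1[CH:4]=[C:8](c2ccccc2F)[CH2:9][C:6](=O)[O:2]1>>C/[CH:1]=[CH:4]\[C:8](c1ccccc1F)=[CH2:9].O=[C:6]=[O:2]`. On the left you have a six-membered lactone. C1 carries a methyl group and is bonded to the ring oxygen O2, and O2 is bonded to the carbonyl carbon C6. C8 carries a fluorophenyl group and is doubly bonded to C4. C4 joins C8 to C1. Next to C8 sits C9, a ring methylene bonded to C6.

What must change to reach the right side? C9-C6 breaks and C1-O2 breaks, and carbon dioxide leaves. C8-C4 drops to a single bond. C9-C8 rises to a double bond, C4-C1 rises to a double bond, and O2-C6 rises to a double bond.

The step drawn here, read from left to right, is a retro-hetero-Diels-Alder loss of carbon dioxide from a 3,6-dihydro-2-pyranone to a diene.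

What would you forecast from the structures alone? The forecaster expected a large driving force from the loss of carbon dioxide. It reasoned that the new diene would be conjugated with the fluorophenyl ring on C8. The forecaster expected the methyl group on C1 to stabilize the developing C4-C1 double bond. It reasoned that the aryl group on C8 would stabilize the transition state too. The forecaster concluded that these substituents should bring the barrier down. It concluded that the reaction energy should be clearly negative.

How high is the barrier, then? The level is ωB97M-V/def2-TZVP//B3LYP-D3(BJ)/def2-SVP in the gas phase and the energies are given in electronic energy, unless something else is named; a barrier is counted from the reactant at its lowest located minimum. Counted that way, the calculation gives a barrier of 47.2 kcal/mol in electronic energy above the reactant at its lowest located minimum at ωB97M-V/def2-TZVP//B3LYP-D3(BJ)/def2-SVP in the gas phase. The blind forecast of 33.0 kcal/mol for the barrier in electronic energy above the reactant at its lowest located minimum at ωB97M-V/def2-TZVP//B3LYP-D3(BJ)/def2-SVP in the gas phase was 14.2 kcal/mol too low.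

That is one of several numbers you can quote for this one saddle point. Which are the others? Start from the bare electronic energy and go through them in turn. Zero-point energy is the vibrational energy a molecule keeps even in its lowest state. Include it and you have a barrier of 45.0 kcal/mol in electronic energy with zero-point energy above the reactant at its lowest located minimum at ωB97M-V/def2-TZVP//B3LYP-D3(BJ)/def2-SVP in the gas phase. Enthalpy comes next, with a barrier of 45.1 kcal/mol in enthalpy above the reactant at its lowest located minimum at ωB97M-V/def2-TZVP//B3LYP-D3(BJ)/def2-SVP in the gas phase. What about free energy? The harmonic treatment brings a barrier of 45.2 kcal/mol in free energy (harmonic, 1 atm) above the reactant at its lowest located minimum at ωB97M-V/def2-TZVP//B3LYP-D3(BJ)/def2-SVP in the gas phase. Switch the standard state and you read a barrier of 45.2 kcal/mol in free energy (harmonic, 1 M) above the reactant at its lowest located minimum at ωB97M-V/def2-TZVP//B3LYP-D3(BJ)/def2-SVP in the gas phase. Treat the low modes after Grimme and you reach a barrier of 45.0 kcal/mol in free energy (low modes after Grimme, 1 atm) above the reactant at its lowest located minimum at ωB97M-V/def2-TZVP//B3LYP-D3(BJ)/def2-SVP in the gas phase. With that treatment and the other standard state, you arrive at a barrier of 45.0 kcal/mol in free energy (low modes after Grimme, 1 M) above the reactant at its lowest located minimum at ωB97M-V/def2-TZVP//B3LYP-D3(BJ)/def2-SVP in the gas phase.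

Where does the step lead? The step has a reaction energy in electronic energy between the minima at the two ends of the path at ωB97M-V/def2-TZVP//B3LYP-D3(BJ)/def2-SVP in the gas phase that comes to 2.3 kcal/mol. The path has a reaction energy in electronic energy between the minima at the two ends of the path at B3LYP-D3(BJ)/def2-SVP in the gas phase that comes to 2.2 kcal/mol. You also find a reaction energy in electronic energy between the separate, relaxed molecules of the two sides at ωB97M-V/def2-TZVP//B3LYP-D3(BJ)/def2-SVP in the gas phase that comes to 6.7 kcal/mol. The blind forecast of -14.0 kcal/mol for the reaction energy in electronic energy between the separate, relaxed molecules of the two sides at ωB97M-V/def2-TZVP//B3LYP-D3(BJ)/def2-SVP in the gas phase was 20.7 kcal/mol too low.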